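The question is how high the barrier of this step stands and what the quoted number depends on.

The reaction as drawn is `CO/[CH:3]=[CH:9]/[CH:1]=[CH2:8].O=C1C=C(Cl)C(=O)[CH:6]=[CH:5]1>>CO[C@H:3]1[CH:9]=[CH:1][CH2:8][C@@H:6]2C(=O)C(Cl)=CC(=O)[C@H:5]12`. C3 carries the methoxy group and C8 is a methylene end, with C9 and C1 between them in a chain of four carbons. C5 and C6 are neighbouring ring carbons, each bonded to a carbonyl carbon, in a six-membered ring whose other double bond carries the chlorine. Two bonds form, C8-C6 and C3-C5. C9-C3, C8-C1 and C6-C5 each drop to a single bond, and C1-C9 rises to a double bond. At the transition state, which is exo, the reacting atoms form a ring of six atoms. The step drawn here, read from left to right, is a Diels-Alder reaction.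

The forecaster reasoned that the methoxy group on C3 pushed electron density through the diene toward C8. It reasoned that the two carbonyl groups beside C5 and C6 and the chlorine activated that double bond. The forecaster concluded that this pairing should ease the thermal step. For the reaction energy the forecaster reasoned that two pi bonds would become two sigma bonds. It reasoned that the old ring would give up one conjugated enone unit, and that the remaining chlorinated enone would repay this only in part.

What follows is electronic energy at ωB97M-V/def2-TZVP on geometries from B3LYP-D3(BJ)/def2-SVP in the gas phase, with each barrier counted from the separated molecules, wherever nothing else is named. The calculation arrives at a barrier of 14.7 kcal/mol in electronic energy above the separated molecules at ωB97M-V/def2-TZVP//B3LYP-D3(BJ)/def2-SVP in the gas phase. The blind forecast of 13.0 kcal/mol for the barrier in electronic energy above the separated molecules at ωB97M-V/def2-TZVP//B3LYP-D3(BJ)/def2-SVP in the gas phase turned out 1.7 kcal/mol too low, which counts as a hit.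

How far does the choice of level move this number? On the geometries optimised at B3LYP-D3(BJ)/def2-SVP, the saddle point's and those of the minima on both sides, the barrier in electronic energy above the separated molecules in the gas phase comes to 7.5 kcal/mol at B3LYP-D3(BJ)/def2-SVP, 11.5 kcal/mol at M06-2X/6-311+G(d,p), 13.9 kcal/mol at M06-2X/def2-TZVP, 15.6 kcal/mol at ωB97X-D/def2-TZVP and 14.7 kcal/mol at ωB97M-V/def2-TZVP. Set against B3LYP-D3(BJ)/def2-SVP, M06-2X/6-311+G(d,p)//B3LYP-D3(BJ)/def2-SVP raises the barrier, counted from the separated molecules, by 4.0 kcal/mol; both barriers are in electronic energy in the gas phase. Next in the comparison, set against B3LYP-D3(BJ)/def2-SVP, M06-2X/def2-TZVP//B3LYP-D3(BJ)/def2-SVP raises the barrier, counted from the separated molecules, by 6.4 kcal/mol; both barriers are in electronic energy in the gas phase. Finally, set against B3LYP-D3(BJ)/def2-SVP, ωB97X-D/def2-TZVP//B3LYP-D3(BJ)/def2-SVP raises the barrier, counted from the separated molecules, by 8.1 kcal/mol; both barriers are in electronic energy in the gas phase.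

That leaves where the step leads. The path ends with a reaction energy that comes to -34.4 kcal/mol in electronic energy between the minima at the two ends of the path at ωB97M-V/def2-TZVP//B3LYP-D3(BJ)/def2-SVP in the gas phase. The same path also has a reaction energy that comes to -27.2 kcal/mol in electronic energy between the minima at the two ends of the path at B3LYP-D3(BJ)/def2-SVP in the gas phase. The two sides show a reaction energy that comes to -40.1 kcal/mol in electronic energy between the separate, relaxed molecules of the two sides at ωB97M-V/def2-TZVP//B3LYP-D3(BJ)/def2-SVP in the gas phase. The blind forecast of -35.0 kcal/mol for the reaction energy in electronic energy between the separate, relaxed molecules of the two sides at ωB97M-V/def2-TZVP//B3LYP-D3(BJ)/def2-SVP in the gas phase turned out 5.1 kcal/mol too high.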